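Both azides, the phenoxy member `[N-:3]=[N+:7]=[N:5][c:9]1cccc(Oc2ccccc2)[n:1]1` and the 3-furyl member `[N-:3]=[N+:7]=[N:5][c:9]1cccc(-c2ccoc2)[n:1]1`, are pyridines with the azide group on C9, a ring carbon bonded to the ring nitrogen N1. The other ring carbon bonded to N1 carries the group that differs: a phenyl ring linked through oxygen in one member, a furan ring linked through carbon in the other. The change therefore sits next to a reacting atom and leaves C9 untouched. The azide chain runs from C9 through N5 and N7 to the terminal nitrogen N3. N1 attacks N3, and the new bond N1-N3 forms. For the phenoxy member the step is `c1ccc(Oc2ccc[c:9]([N:5]=[N+:7]=[N-:3])[n:1]2)cc1>>c1ccc(Oc2ccc[c:9]3[n:5][n:7][n:3][n:1]23)cc1`. Each product carries a five-membered tetrazole ring fused to the six-membered ring.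

The forecaster reasoned that the phenoxy oxygen would pull on the attacking lone pair of N1 and make it a weaker donor toward N3. Repulsion between the oxygen lone pairs and the lone pair of N3 should add to this as the ring closes. A carbon substituent such as the 3-furyl group should leave N1 about as nucleophilic as in a simple aryl pyridine. The forecaster expected the 3-furyl member to reach its transition state more easily. The forecaster also expected a small gap between the two barriers with the azide carbon left untouched.

Barriers are counted from the reactant at its lowest located minimum; unless something else is named they are given in electronic energy, in the gas phase, at ωB97M-V/def2-TZVP//B3LYP-D3(BJ)/def2-SVP. The blind forecast that the 3-furyl member would have the lower barrier holds: the barrier in electronic energy above the reactant at its lowest located minimum at ωB97M-V/def2-TZVP//B3LYP-D3(BJ)/def2-SVP in the gas phase for the 3-furyl member, 19.5 kcal/mol, is lower than that for the phenoxy member, 22.3 kcal/mol. As for the size of the gap, the blind forecast of 1.5 kcal/mol for the gap by which the 3-furyl member would lie below the other, both barriers taken in electronic energy above the reactant at its lowest located minimum at ωB97M-V/def2-TZVP//B3LYP-D3(BJ)/def2-SVP in the gas phase, came out 1.3 kcal/mol too small, which counts as a hit. From one member to the other, the barrier in electronic energy above the reactant at its lowest located minimum at ωB97M-V/def2-TZVP//B3LYP-D3(BJ)/def2-SVP in the gas phase of the phenoxy member lies 2.8 kcal/mol above that of the 3-furyl member. For comparison, the barrier in electronic energy above the reactant at its lowest located minimum at B3LYP-D3(BJ)/def2-SVP in the gas phase for the 3-furyl member, 19.6 kcal/mol, is lower than that for the phenoxy member, 23.7 kcal/mol.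

Now the transition states themselves. Bond orders are Wiberg bond orders in the IAO basis, at B3LYP-D3(BJ)/def2-SVP. The changed group stands beside N1, and the bond to look at is N1-N3. In the optimised structures, N1-N3 at the transition state of the phenoxy member, 1.89 Å, is shorter than that bond at the transition state of the 3-furyl member, 2.00 Å. Along the path, the transition state of the phenoxy member is central, and the transition state of the 3-furyl member is early. The step ends at the closed tetrazole, `c1ccc(Oc2cccc3nnnn23)cc1` for the phenoxy member and `c1cc(-c2ccoc2)n2nnnc2c1` for the 3-furyl member. Setting each beside its azide, the reaction energy in electronic energy between the separate, relaxed molecules of the two sides at ωB97M-V/def2-TZVP//B3LYP-D3(BJ)/def2-SVP in the gas phase for the phenoxy member, 2.3 kcal/mol, is higher than that for the 3-furyl member, -4.7 kcal/mol.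

Does the N1-N3 distance at the transition state go along with the barrier here?

In this pair the lower barrier in electronic energy above the reactant at its lowest located minimum at ωB97M-V/def2-TZVP//B3LYP-D3(BJ)/def2-SVP in the gas phase goes with the longer N1-N3 distance at the transition state.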